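`[H]/N=C(/N)[N+:1](N)([O-:6])[C:2](N)=O`

C2-O6 has to be made and N1-C2 has to be broken in this step: `[H]/N=C(/N)[N+:1](N)([O-:6])[C:2](N)=O>>[H]/N=C(/N)[N:1](N)[O:6][C:2](N)=O`. The bonds that change in this step: a carbon-oxygen bond forms and a carbon-nitrogen bond breaks; the members of its class, steps that start from one molecule, drawn from a public data set and recomputed here, share this pattern. For the class it counts which bonds change and which of them share an atom, nothing else in the molecule; no member has more than 10 non-hydrogen atoms.

The reactant is a small open-chain molecule with nine non-hydrogen atoms: five nitrogens, two carbons and two oxygens. Everything in it is built around N1, a nitrogen with a formal plus charge. Its four neighbours are O6, an amino group, C2 and a further carbon. That further carbon bears an amino group and a doubly bonded imine nitrogen with its hydrogen, which puts three nitrogens on one carbon. O6 has N1 as its sole neighbour and carries the formal minus charge, so the two formal charges stand on adjacent atoms. C2 is the carbon of a carbamoyl group: besides N1, it holds a doubly bonded oxygen and an amino group. O6 and C2 are both attached to N1, and they are two bonds apart through it.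

In the product, the carbamoyl group is attached through the new C2-O6 bond. O6 is now a neutral two-bonded oxygen that links N1 and C2, and N1 is a neutral nitrogen with three bonds.

Gas phase, electronic energies, barriers from the minimum at the reactant end of the path; the geometries come from B3LYP-D3(BJ)/def2-SVP. This step's barrier is 13.6 kcal/mol at M06-2X/def2-TZVP and 13.7 kcal/mol at ωB97M-V/def2-TZVP: it moves by +0.1 kcal/mol. In its class, 145 steps computed alike, the same change comes to -2.1 kcal/mol in the median and to between -3.2 kcal/mol and +0.1 kcal/mol in eight of ten: this step lies at the upper edge of that span. A median move of -2.1 kcal/mol is less than the scatter around it: the allowance counts for more than the median; for a next step computed alike expect the barrier at ωB97M-V/def2-TZVP within 2.2 kcal/mol of its barrier at M06-2X/def2-TZVP plus the class's median: of the steps counted, eight of ten or more bear that out. This step's own barriers, 13.6 kcal/mol at M06-2X/def2-TZVP and 13.7 kcal/mol at ωB97M-V/def2-TZVP, differ by 0.1 kcal/mol; adding the median gives 11.5 kcal/mol and leaves 2.2 kcal/mol: within the allowance; for this one step adding the median widens the miss. This step is itself among the 145 steps counted.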